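`c1ccc(-[c:6]2[n:9][n:5][n:7](-c3ccncc3)[n:8]2)cc1`

Groups first, for later me. C6 carries a phenyl ring. N7 carries a pyridine ring, joined through the carbon para to the pyridine nitrogen. N5, N8 and N9 carry no substituent at all. The step as drawn: `c1ccc(-[c:6]2[n:9][n:5][n:7](-c3ccncc3)[n:8]2)cc1>>c1ccc([C:6]#[N+:8][N-:7]c2ccncc2)cc1.[N:9]#[N:5]`

The step drawn here, read from left to right, is a loss of dinitrogen from a 2,5-disubstituted tetrazole to a nitrile imine.

The reactant `c1ccc(-[c:6]2[n:9][n:5][n:7](-c3ccncc3)[n:8]2)cc1` is one neutral molecule with a five-membered central ring of one carbon and four nitrogens. Going round that ring from the carbon: C6, N9, N5, N7, N8, back to C6. C6 therefore has two ring nitrogens as neighbours, N9 and N8, plus the phenyl ring. N7 has N5, N8 and the pyridine ring as neighbours, and that makes it the substituted ring nitrogen. N5 and N9 are the adjacent pair of bare nitrogens on the far side of the ring from N8.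

Two ring bonds break: C6-N9 and N7-N5. That opens the central ring and gives two molecules. N5 and N9 stay bonded to each other and make up `[N:9]#[N:5]`, with N5-N9 drawn as a triple bond. The other molecule is the open chain `[C:6](#[N+:8][N-:7]c1ccncc1)c1ccccc1`. What is new in it is the triple bond C6-N8, with C6 now bearing N8 and the phenyl ring. N8 has a formal plus charge, and N7, with a formal minus charge, bears N8 and the pyridine ring. The reactant has no formal charges, and the chain stays neutral overall. The phenyl and pyridine rings are drawn the same on both sides, and no hydrogen changes its place.

Counted from the reactant at its lowest located minimum: electronic energies, gas phase, geometries from B3LYP-D3(BJ)/def2-SVP throughout.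

The barrier of this step: 43.4 kcal/mol at M06-2X/def2-TZVP; 45.2 kcal/mol at ωB97M-V/def2-TZVP; the move, +1.8 kcal/mol.

The class's own record, 171 steps computed alike: a median move of +1.3 kcal/mol, eight of ten from +0.7 kcal/mol to +1.8 kcal/mol: this step lies at the upper edge of that span.

What to allow for on a next step of this class computed alike: 0.6 kcal/mol around the barrier at M06-2X/def2-TZVP with the class's median added, as in eight of ten or more of these steps.

On this step itself 43.4 kcal/mol with the median added gives 44.7 kcal/mol, 0.5 kcal/mol from the 45.2 kcal/mol at ωB97M-V/def2-TZVP: within that allowance; taken as it is, the barrier at M06-2X/def2-TZVP misses that at ωB97M-V/def2-TZVP by 1.8 kcal/mol; this step is one of the 171 steps counted.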